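What happens to the barrier of this step when its saddle point is taken to other levels of theory?

Let us start with the drawing: `[H]/N=[C:2](\[O:6]N)[NH:8][C:5](N)=O>>N[O:6][C:5](N)=O.N=[C:2]=[NH:8]`. C2 carries a doubly bonded nitrogen, the oxygen O6 with its amino group, and N8. N8 links C2 to C5, and C5 carries an amino group and a carbonyl oxygen. Now read across to the products. O6 and its amino group stand on C5, and N8 has parted from C5. So C5-O6 is a new bond, N8-C5 breaks, C2-O6 breaks, and N8-C2 rises to a double bond. What remains around C2 is a carbon with two doubly bonded nitrogens.

At the saddle point, C2, O6, C5 and N8 form a ring of four atoms. That saddle point and the minima on both sides were optimised at B3LYP-D3(BJ)/def2-SVP, and every other level here is a single point on those geometries. Two questions are open. How high does the saddle point stand above the reactant end at each level? And what reaction energy does each level give?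

Take the geometry's own level as the base. What follows is electronic energy at B3LYP-D3(BJ)/def2-SVP in the gas phase wherever nothing else is named, with each barrier counted from the minimum at the reactant end of the path. For the move of O6 from C2 to C5, the calculation gives a barrier in electronic energy above the minimum at the reactant end of the path at B3LYP-D3(BJ)/def2-SVP in the gas phase that comes to 62.2 kcal/mol. The same step has a reaction energy of 11.4 kcal/mol in electronic energy between the minima at the two ends of the path at B3LYP-D3(BJ)/def2-SVP in the gas phase.

Now keep the geometries. The first single point on them gives a barrier in electronic energy above the minimum at the reactant end of the path at M06-2X/def2-TZVP//B3LYP-D3(BJ)/def2-SVP in the gas phase that comes to 66.0 kcal/mol. For the two ends of the step, it gives a reaction energy of 8.1 kcal/mol in electronic energy between the minima at the two ends of the path at M06-2X/def2-TZVP//B3LYP-D3(BJ)/def2-SVP in the gas phase. Set against the base, in electronic energy in the gas phase, the change from B3LYP-D3(BJ)/def2-SVP to M06-2X/def2-TZVP//B3LYP-D3(BJ)/def2-SVP raises the barrier, counted from the minimum at the reactant end of the path, by 3.8 kcal/mol.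

On those same geometries, the second single point arrives at a barrier in electronic energy above the minimum at the reactant end of the path at ωB97M-V/def2-TZVP//B3LYP-D3(BJ)/def2-SVP in the gas phase that comes to 64.1 kcal/mol. The step carries a reaction energy of 9.1 kcal/mol in electronic energy between the minima at the two ends of the path at ωB97M-V/def2-TZVP//B3LYP-D3(BJ)/def2-SVP in the gas phase. Set against the base once more, in electronic energy in the gas phase, the change from B3LYP-D3(BJ)/def2-SVP to ωB97M-V/def2-TZVP//B3LYP-D3(BJ)/def2-SVP raises the barrier, counted from the minimum at the reactant end of the path, by 1.9 kcal/mol.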